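`C[C:1]#[N+:6][CH2-:5].C[C:8](CC#N)=[CH2:2]>>C[C:1]1=[N:6][CH2:5][CH2:2][C@@:8]1(C)CC#N`

`C[C:1]#[N+:6][CH2-:5].CCC[C:8](C)=[CH2:2]>>CCC[C@@:8]1(C)[C:1](C)=[N:6][CH2:5][CH2:2]1`

Each of the two reactions drawn here, read from left to right, is a 1,3-dipolar cycloaddition of a nitrile ylide to an alkene.

One change separates the two drawings: the group on C8 is cyanomethyl in the cyanomethyl member and propyl in the propyl member. The ylide partner is the same molecule in both: a methyl group on C1, C1 triply bonded to N6, and N6 bonded to the methylene end C5, with the formal positive charge on N6 and the formal negative charge on C5. The other partner is an alkene with a terminal methylene, C2, double-bonded to C8; C8 also bears a methyl group and the varied group. Worth remembering: C8 is a reacting atom, it gains a bond, and the varied group sits right on it. In both members two bonds form, C1-C8 and C5-C2. C8-C2 drops to a single bond. The triple bond of the ylide partner ends as a carbon-nitrogen double bond. Each product is a five-membered ring holding one nitrogen, a cyclic imine. Going round it: C1, N6, C5, C2, C8. C1 keeps its methyl group, and C8 now carries four carbon substituents: C1, C2, the methyl group and the varied group.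

Two barriers that lie 1.0 kcal/mol or less apart count as too close to call; a barrier means, for both members, the height above the separated molecules; both media use one set of geometries, optimised in the gas phase; electronic energy and the level B3LYP-D3(BJ)/def2-SVP apply to every barrier here.

The cyanomethyl member comes to a barrier of 2.5 kcal/mol in the gas phase, the propyl member to one of 6.0 kcal/mol: the cyanomethyl member has the lower barrier, by 3.5 kcal/mol.

In a conductor-like polarizable continuum model of acetonitrile, the cyanomethyl member has a barrier of 5.0 kcal/mol and the propyl member one of 7.9 kcal/mol; the gap is 2.9 kcal/mol, and the lower barrier is the cyanomethyl member's.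

The barriers move by +2.5 kcal/mol for the cyanomethyl member and by +1.9 kcal/mol for the propyl member between the gas phase and the conductor-like model of acetonitrile; the gap between the two, counted as the propyl member's barrier less the cyanomethyl member's, changes from +3.5 kcal/mol to +2.9 kcal/mol, by 0.6 kcal/mol.

Across 84 counted pairs of 96 reactions in this class, a single barrier moves by a median of 1.9 kcal/mol, the gap of a pair by a median of 0.5 kcal/mol, signs left aside; eight of ten gaps stay within 1.0 kcal/mol; 57 of the pairs have a gap that is called in the gas phase: in the conductor-like model of acetonitrile the order is kept in 51 of these, turned round in none and too close to call in 6; this pair is one of those counted.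

With a further pair of the class in view, what the gap is in the gas phase serves as the estimate in the conductor-like model of acetonitrile, and eight of ten stay within 1.0 kcal/mol of that; against a gap's 0.5 kcal/mol, a barrier's own median move is 1.9 kcal/mol: twice as much or more; how true the continuum model is lies outside these numbers.

The gap of this pair moves by 0.6 kcal/mol, which lies within the 1.0 kcal/mol that covers eight cases of ten; the pair's order holds: the cyanomethyl member has the lower barrier in the gas phase and in the conductor-like model of acetonitrile.

How often such an estimate holds was counted on some computed cases of the class; for further cases it may hold less often.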